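`N#C[C:7]#[N+:8][O-:2].O=C1C=CC(=O)[CH:1]=[C:6]1F`

The ring in which the bonds change has five atoms: C7, N8 and O2 from one molecule, C1 and C6 from the other. Keep that ring in view and go through the pieces.

Molecule one is `N#C[C:7]#[N+:8][O-:2]`, an unbranched chain. A cyano group sits on C7, C7 is triple-bonded to N8, and N8 carries O2. Formal charges: plus on N8, minus on O2.

Molecule two is `O=C1C=CC(=O)[CH:1]=[C:6]1F`, a benzoquinone with one fluorine on it: a six-membered ring with two carbonyl groups opposite each other and two ring double bonds. The reacting double bond runs between C1 and C6. C6 carries the fluorine and is bonded to one carbonyl carbon. C1 carries a hydrogen and is bonded to the other carbonyl carbon. The second ring double bond has a hydrogen on each of its carbons and stays untouched.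

What happens, as drawn: two bonds form. C7-C6 forms between the chain carbon and the fluorine-bearing ring carbon, and O2-C1 forms between the oxygen and the hydrogen-bearing ring carbon. C7-N8 drops to a double bond and C6-C1 drops to a single bond.

The product is `N#C[C:7]1=[N:8][O:2][C@H:1]2C(=O)C=CC(=O)[C@@:6]12F`, an isoxazoline fused to the six-membered ring. Going round the new five-membered ring, the order is C7, N8, O2, C1, C6, and it shares C1 and C6 with the carbocycle. The cyano group stays on C7, outside the new ring. The fluorine stays on C6, which has no hydrogen and is a ring-fusion carbon. C1, the other ring-fusion carbon, keeps its hydrogen. Both carbonyl groups and the untouched double bond remain in the six-membered ring, and the formal charges are gone.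

A card of this reaction's class is counted over 54 reactions that we have computed ourselves, each with a path that joins its two ends; each is, as drawn, a 1,3-dipolar cycloaddition of a nitrile oxide to an alkene; all of them pair a nitrile oxide with a doubly activated cyclic alkene. The level is ωB97M-V/def2-TZVP//B3LYP-D3(BJ)/def2-SVP in the gas phase, the energies are electronic, and a barrier counts from the separated molecules. On the card the middle eight tenths of the barriers run from 5.1 kcal/mol to 12.6 kcal/mol, around a median of 7.4 kcal/mol. How far such an estimate carries, the members show: left out in turn and given the median of the others, they are missed by 2.3 kcal/mol on the mean; for 56% of them the estimate lies within two kcal/mol. This reaction's own estimate, made without it, is 7.3 kcal/mol. Computed for this reaction itself, the barrier is 17.2 kcal/mol. That lies over the upper end of the span of the card's middle eight tenths. The estimate came out 9.9 kcal/mol too low, a miss larger than the card's mean error of 2.3 kcal/mol. At the saddle point, for C7-C6 eight of ten of the card's reactions have 2.11 Å to 2.24 Å, the card estimates 2.17 Å, and the calculation gives 2.13 Å; for O2-C1 eight of ten of the card's reactions have 2.20 Å to 2.38 Å, the card estimates 2.29 Å, and the calculation gives 2.26 Å. By how far its bonds have changed, this is an early transition state.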